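`FC(F)(F)[C:3]1=[C:1](c2ncco2)[C@@H:4]2CC[C@H:8]1[C:9]2=[O:5]`

Start with the groups on the drawing: a trifluoromethyl group sits on C3, an oxazole ring sits on C1 through the carbon between its nitrogen and oxygen, and C1 and C3 share the one carbon-carbon double bond of the bicycle: `FC(F)(F)[C:3]1=[C:1](c2ncco2)[C@@H:4]2CC[C@H:8]1[C:9]2=[O:5]>>[O+:5]#[C-:9].FC(F)(F)[C:3]1=[CH:8]CC[CH:4]=[C:1]1c1ncco1`.

As drawn, from left to right, this step is a cheletropic loss of carbon monoxide from a cyclic ketone to a diene.

The ketone is a bridged bicycle. Its carbonyl carbon C9 carries O5 and is bonded to two ring carbons, C4 and C8, and to nothing else. C4 and C8 are the bridgeheads, and each bears one hydrogen. Three links run between them: C9 alone, a pair of methylene carbons, and the alkene pair, with C1 bonded to C4 and C3 bonded to C8. The carbon with the oxazole ring is therefore the neighbour of C4, and the carbon with the trifluoromethyl group is the neighbour of C8. Leave out C9 and a six-membered ring remains: C1, C3, C8, the two methylene carbons and C4. The methylene carbons carry no substituent and take no part in any bond change.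

Two bonds break, C4-C9 and C8-C9, and C9 leaves with O5 as carbon monoxide, in which C9-O5 rises to a triple bond as drawn. In the ring, C4-C1 rises to a double bond, C3-C8 rises to a double bond, and C1-C3 drops to a single bond. No bond appears between atoms that were apart in the ketone.

The organic product is a cyclohexadiene with the carbonyl bridge gone: its two double bonds are joined through C1-C3, and C4 and C8 are now alkene carbons with one hydrogen each.

B3LYP-D3(BJ)/def2-SVP for energies, geometries and harmonic frequencies alike, an ideal gas at 298.15 K and 1 atm; in this class one molecule passes through the saddle point, and barriers count from the reactant at its lowest located minimum.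

From electronic to Gibbs free energy a barrier adds three changes: zero-point energy, thermal enthalpy, and entropy times minus the temperature.

The barrier goes from 35.0 kcal/mol in electronic energy to 32.2 kcal/mol in free energy: by -2.8 kcal/mol.

The entropy term alone comes to -0.7 kcal/mol: a single molecule keeps its translation and nearly all its rotation on the way to the saddle point.

383 reactions of the class are counted: their median correction is -3.0 kcal/mol, and four of five run from -3.6 kcal/mol to -2.4 kcal/mol; here it lies inside that range.

What to try on a further reaction of the class: take off 3.0 kcal/mol, allow a margin of 0.6 kcal/mol; at least four cases in five stayed inside that.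

What the median correction gives here, 32.0 kcal/mol, misses the computed 32.2 kcal/mol by 0.2 kcal/mol: inside the margin.

How often such an estimate holds was counted on some computed cases of the class; for further cases it may hold less often.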